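What could the forecaster see, and what not? It had the structures, the list of bonds that change, the level and the medium. It had no number from the calculation: you should hold that in mind, because you are about to stand where it stood. Take the step as drawn, then, and read it slowly.

`C[C:8]1=[CH:5][C@H:3]([SiH3:7])[CH:6]=[CH:4]1>>C[C:8]1=[CH:4][C@@H:6]([SiH3:7])[CH:3]=[CH:5]1`

As drawn, from left to right, this step is a [1,5]-sigmatropic shift of a silyl group around a cyclopentadiene ring.

What do you see in the drawing? The reactant is a ring of five carbons carrying a methyl group and a silyl group. Walk round the ring and you pass C3, C5, C8, C4 and C6, and then you are back at C3. C3 carries the silyl group and joins C5 and C6 through single bonds. C8 carries the methyl group and has its double bond to C5, and the other double bond of the ring lies between C6 and C4. On the right of the arrow the silyl group stands on C6, the neighbour of C3. Si7-C6 forms and Si7-C3 breaks. C3-C5 and C4-C8 each rise to a double bond, and C6-C4 and C8-C5 each drop to a single bond.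

What can you say from this alone? The forecaster reasoned that reactant and product would be mirror-related and identical in energy. It concluded that the transition state must sit midway along the path and be central. The two silicon-carbon distances should then be equal.

And the height of the barrier? The forecaster reasoned that silicon is large and polarisable and readily tolerates a partly bridging arrangement. It argued that the bond from silicon to carbon is long and weak next to a carbon-carbon bond. It pictured the ring staying nearly planar and nearly unchanged. The barrier should then mostly reflect the cost of stretching one silicon-carbon bond partway while forming the other. The forecaster assumed the remote methyl group would hardly perturb that cost. From that cost the forecaster inferred a figure for the barrier.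

And the lengths? The forecaster reasoned from a normal silicon-carbon single bond. Each partial bond in a symmetric bridging structure should be that bond stretched by a fixed amount, and both distances should come out the same.

Now put the structures down and turn to the calculation. Barriers are counted from the reactant at its lowest located minimum; unless something else is named they are given in electronic energy, in the gas phase, at ωB97M-V/def2-TZVP//B3LYP-D3(BJ)/def2-SVP. Begin with the two ends of the step: the calculation gives a reaction energy in electronic energy between the separate, relaxed molecules of the two sides at ωB97M-V/def2-TZVP//B3LYP-D3(BJ)/def2-SVP in the gas phase that comes to 0.0 kcal/mol.

How high is the climb between them? The barrier in electronic energy above the reactant at its lowest located minimum in the gas phase, always with the saddle point and the minima on both sides as optimised at B3LYP-D3(BJ)/def2-SVP, comes to 14.9 kcal/mol at B3LYP-D3(BJ)/def2-SVP, 13.3 kcal/mol at M06-2X/6-311+G(d,p), 12.5 kcal/mol at M06-2X/def2-TZVP, 11.9 kcal/mol at PBE0-D3(BJ)/def2-TZVP and 13.6 kcal/mol at ωB97M-V/def2-TZVP. The blind forecast of 15.5 kcal/mol for the barrier in electronic energy above the reactant at its lowest located minimum at ωB97M-V/def2-TZVP//B3LYP-D3(BJ)/def2-SVP in the gas phase lies 1.9 kcal/mol over the calculated value and counts as a hit.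

What does the top of that climb look like? The saddle point carries a single imaginary frequency of 372i cm-1, and along the path the bonds change in one stage.

Take the bond that breaks. The path opens with Si7-C3 at 1.92 Å at the reactant end of the path, and the saddle point has Si7-C3 at 2.15 Å at the transition state. The forecast of 2.22 Å for Si7-C3 is 0.07 Å longer than the calculated value and counts as a hit.

Now the bond that forms. The path closes with Si7-C6 at 1.92 Å at the product end of the path, and the saddle point has Si7-C6 at 2.15 Å at the transition state. The forecast of 2.22 Å for Si7-C6 is 0.07 Å longer than the calculated value and counts as a hit.

How far has each bond changed at that point? Charges are IAO charges and bond orders are Wiberg bond orders in the IAO basis, at B3LYP-D3(BJ)/def2-SVP. Silicon shows an Si7-C6 bond order of 0.43 at the transition state and an Si7-C3 bond order of 0.44. Around the ring you find a C3-C5 bond order of 1.34 and a C6-C4 bond order of 1.34. At C8 stand a C4-C8 bond order of 1.42 and a C8-C5 bond order of 1.42.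

And the charges on the atoms involved? The two carbons begin with C3 with a charge of -0.35 e at the reactant end of the path and C6 with a charge of -0.16 e. At the saddle point you read C3 with a charge of -0.24 e at the transition state and C6 with a charge of -0.24 e. For silicon, Si7 with a charge of 0.65 e at the reactant end of the path stands beside Si7 with a charge of 0.68 e at the transition state.

Put the bond orders on a common scale. Si7-C6 stands at 50% of its change in bond order, and Si7-C3 stands at 49% of its change in bond order. The two forming and breaking bonds have made 50% of their change in bond order on average, with a synchronicity of 0.99 at the transition state.

Where on the path, then, does the saddle point stand? The blind forecast that the transition state would be central holds: the transition state is central.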